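Right, let us start with the bonds. In `CC(=O)[C:1](C)=[N+:6]=[N-:3].C/[N:9]=[CH:7]/CCC#N>>CC(=O)[C@@:1]1(C)[N:6]=[N:3][N:9](C)[C@H:7]1CCC#N` we have two bonds to make: C1-C7 forms, and N3-N9 forms. We see no bond that breaks outright, but C1-N6 drops to a single bond, and C7-N9 drops to a single bond. The step drawn here, read from left to right, is a 1,3-dipolar cycloaddition of a diazo compound to an imine. In the diazo compound, C1 carries a methyl group and a carbonyl group, N6 bears the formal positive charge and N3 the formal negative one. In the imine, N9 carries a methyl group and C7 a chain ending in a cyano group. On the right we read a five-membered ring: C1, N6, N3, N9 and C7. At the transition state the calculation has the reacting atoms in a ring of five atoms, with the non-reacting carbonyl group on C1 s-trans.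

Now we have three questions for the board. How high does the saddle point stand? Above what do we count it: the two molecules apart, or the two molecules once they have met? And what becomes of the number when we keep the geometries and change the level?

First we fix our convention: energies are given in electronic energy at ωB97M-V/def2-TZVP//B3LYP-D3(BJ)/def2-SVP in the gas phase and a barrier is counted from the separated molecules, unless something else is named. On those terms, this saddle point has a barrier that comes to 22.7 kcal/mol in electronic energy above the separated molecules at ωB97M-V/def2-TZVP//B3LYP-D3(BJ)/def2-SVP in the gas phase.

Now the zero. The reactant end of the path is a minimum of its own, the complex of the two partners. Starting from that minimum, we arrive at a barrier that comes to 28.0 kcal/mol in electronic energy above the complex of the two partners at ωB97M-V/def2-TZVP//B3LYP-D3(BJ)/def2-SVP in the gas phase. How far apart do the two zeros lie? Counted from the complex of the two partners the barrier in electronic energy at B3LYP-D3(BJ)/def2-SVP in the gas phase is 7.5 kcal/mol higher than counted from the separated molecules. The depth of the complex is no sharp number here: in a double-zeta basis close partners borrow each other's basis functions, and that lowers both the complex and the transition state by a few kcal/mol against the separated molecules.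

Now for the level. We go back to the separated molecules as our zero and leave the structures as they are. Level after level on the same structures (the saddle point and the minima on both sides, from B3LYP-D3(BJ)/def2-SVP), the barrier in electronic energy above the separated molecules in the gas phase reads 20.7 kcal/mol at B3LYP-D3(BJ)/def2-SVP, 18.8 kcal/mol at B3LYP-D3(BJ)/6-31G(d), 25.4 kcal/mol at M06-2X/def2-TZVP, 22.5 kcal/mol at ωB97X-D/def2-SVP and 22.7 kcal/mol at ωB97M-V/def2-TZVP. We take the shifts one at a time, each against the level of the geometries. For a start, in electronic energy in the gas phase, the change from B3LYP-D3(BJ)/def2-SVP to B3LYP-D3(BJ)/6-31G(d)//B3LYP-D3(BJ)/def2-SVP lowers the barrier, counted from the separated molecules, by 1.9 kcal/mol. Next, in electronic energy in the gas phase, the change from B3LYP-D3(BJ)/def2-SVP to M06-2X/def2-TZVP//B3LYP-D3(BJ)/def2-SVP raises the barrier, counted from the separated molecules, by 4.7 kcal/mol. And then, in electronic energy in the gas phase, the change from B3LYP-D3(BJ)/def2-SVP to ωB97X-D/def2-SVP//B3LYP-D3(BJ)/def2-SVP raises the barrier, counted from the separated molecules, by 1.8 kcal/mol.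

Where does the step lead? The step has a reaction energy of -15.4 kcal/mol in electronic energy between the minima at the two ends of the path at ωB97M-V/def2-TZVP//B3LYP-D3(BJ)/def2-SVP in the gas phase. We also find a reaction energy of -8.7 kcal/mol in electronic energy between the minima at the two ends of the path at B3LYP-D3(BJ)/def2-SVP in the gas phase.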